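`c1coc([C@H:4]([C:1]#[CH:8])[O:2][CH:6]=[CH2:9])n1`

Three groups and one hydrogen sit on C4 in the reaction `c1coc([C@H:4]([C:1]#[CH:8])[O:2][CH:6]=[CH2:9])n1>>c1coc([CH:4]=[C:1]=[CH:8][CH2:9][CH:6]=[O:2])n1`: an oxazole ring, an ethynyl group and the oxygen O2 of a vinyl ether. The step drawn here, read from left to right, is a propargyl Claisen-type [3,3]-sigmatropic rearrangement to an allene. The reactant is a vinyl ether whose oxygen O2 links C4 to the alkene carbon C6. The oxazole is a five-membered ring of three carbons, one oxygen and one nitrogen, and its link to the side chain runs through the ring carbon between that oxygen and that nitrogen. C4 is a stereocentre as drawn, and the oxazole ring is its one group outside the chain of reacting atoms. In the ethynyl group, C1 is joined to C4, and C8 carries one hydrogen. C6 carries one hydrogen, and C9 is a methylene end with two. Hydrogen is the sole substituent on C8, C6 and C9, and C1 bears none. Read along the reactant, the chain runs C9, C6, O2, C4, C1, C8, and its two ends, C9 and C8, are unbonded. One new bond joins these ends: C9-C8 forms. One bond is lost: O2-C4 breaks. Four bonds change order in the same step, and no bond of the oxazole ring is among them. C6-O2 rises to a double bond, and O2 becomes the carbonyl oxygen of an aldehyde. C9-C6 drops to a single bond, and C9 becomes a methylene group between C8 and the aldehyde carbon C6. C1-C8 drops to a double bond and C4-C1 rises to a double bond, which gives an allene with C1 at its centre. In the product, the allene end C4 carries the oxazole ring and one hydrogen, and the allene end C8 carries one hydrogen and the methylene group C9. At the saddle point, C4, C1, C8, C9, C6 and O2 form a ring of six atoms. Energies are electronic, at B3LYP-D3(BJ)/def2-SVP in the gas phase, counted from the minimum at the reactant end of the path; how far a bond has come means the share made of its change in Wiberg bond order between the path's two ends. The step has a barrier of 22.2 kcal/mol and a reaction energy of -31.4 kcal/mol. At the saddle point C9-C8 measures 2.44 Å (bond order 0.22) and O2-C4 measures 1.88 Å (bond order 0.45). On the mean the two forming and breaking bonds have come 37% of their way at the saddle point; the 120 steps of its class computed alike show a median of 38%, eight of ten between 32% and 41%: this step lies inside that span. Up to a reaction energy of -24.9 kcal/mol, their median, these steps make up the more downhill half, with saddle points at a median of 37%; the other half at 40%: in this class the bonds have come less far at the saddle points of the more downhill steps; this step is of the more downhill half. Three classes computed alike, in the order of their median reaction energies, each with that median and with the median of how far the bonds have come at its saddle points: 145 steps of the kind a 1,3-dipolar cycloaddition of an azide to an alkyne: -66.6 kcal/mol, 22%; this step's own class, 120 steps: -24.9 kcal/mol, 38%; 67 steps of the kind a [1,7]-sigmatropic hydrogen shift: -3.7 kcal/mol, 49%. On a next step of this step's class allow for 6 points to either side of the class's median: eight of ten or more of its steps lie within that; less far the more downhill that next step is. This step's barrier is better taken from ωB97M-V/def2-TZVP, which on the same geometries gives 29.2 kcal/mol.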